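In `COC(=O)C[c:9]1[n:7][n:6][cH:4][n:11][n:1]1.C[C:3]#[CH:5]>>COC(=O)C[C@:9]12[N:7]=[N:6][C@H:4]([N:11]=[N:1]1)[CH:5]=[C:3]2C`, the reacting atoms on the left are the two ring carbons of the azine and the two alkyne carbons of its partner: C9 carries the side chain, a methylene group joined to a methyl ester, and C4 carries a hydrogen, while C3 carries a methyl group and C5 a hydrogen. As drawn, from left to right, this step is a Diels-Alder reaction of an azine with an alkyne.

The azine is `COC(=O)C[c:9]1[n:7][n:6][cH:4][n:11][n:1]1`, a six-membered ring of four nitrogens and two carbons, with the two carbons opposite each other. The alkyne is `[CH:5]#[C:3]C`, propyne. The product side holds one molecule, `COC(=O)C[C@:9]12[N:1]=[N:11][C@H:4]([CH:5]=[C:3]1C)[N:6]=[N:7]2`, a bicycle with C9 and C4 as its bridgeheads and three bridges of two atoms each between them: N7 and N6, N1 and N11, C3 and C5. Two bonds form, C9-C3 and C4-C5: the methyl-bearing alkyne carbon is joined to the ring carbon with the side chain, and the hydrogen-bearing alkyne carbon to the ring carbon with the hydrogen. No bond breaks as drawn. C3-C5, a triple bond on the left, is a double bond on the right. C9-N1, C9-N7, N11-C4 and N6-C4 each drop to a single bond, and N1-N11 and N7-N6 each rise to a double bond. C9 and C4 are drawn as stereocentres in the product.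

Each reaction energy is the difference between the separate, relaxed molecules of the two sides: what the product side has, less what the reactant side has; everything here is at B3LYP-D3(BJ)/def2-SVP in the gas phase, the geometries and harmonic frequencies too; the class is one in which two molecules become one; each species counts as an ideal gas at 1 atm, 298.15 K; what is called the entropy term is minus the temperature times the change of entropy: plus where entropy is lost, minus where it is gained. For this step the calculation gives a reaction energy of -40.6 kcal/mol in electronic energy and of -22.9 kcal/mol in free energy: its correction is +17.7 kcal/mol. Two molecules end as one, so free motion has turned into vibration: the entropy term alone comes to +15.2 kcal/mol; beside the entropy term stands +2.5 kcal/mol of zero-point energy and thermal enthalpy. Taking every class together, over 30,148 computed steps in which two molecules become one, none larger than 28 non-hydrogen atoms, the median of the corrections is +18.1 kcal/mol and four in five fall between +16.0 kcal/mol and +19.8 kcal/mol; a step of an unknown class can go by the rule by the count of molecules: add 18.1 kcal/mol to its electronic reaction energy, with a margin of 2.1 kcal/mol. The margin is too narrow for some kinds of joining, though, whose correction is only about 15 kcal/mol. Among 182 counted steps of this class the median correction is +17.7 kcal/mol; +15.7 kcal/mol to +19.3 kcal/mol holds four in five; this step's own correction lies inside that range. The class's rule gives a further step's reaction energy in free energy as its electronic reaction energy plus 17.7 kcal/mol, and its margin is 2.0 kcal/mol (that range's widest reach from the median: at least four in five of the counted corrections are inside that margin); it is the correction's spread that the margin measures: how accurate the reaction energy is at this level is another matter. On this step, by the count of molecules alone, -40.6 kcal/mol plus 18.1 kcal/mol gives -22.5 kcal/mol, which lies 0.4 kcal/mol from the computed -22.9 kcal/mol: inside the count's margin of 2.1 kcal/mol. The class's rule on this step: -40.6 kcal/mol plus 17.7 kcal/mol gives -22.9 kcal/mol, which is the computed value to the tenth; on this step the class's rule is the closer of the two.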